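`N[C:5]1=[C:4](O)[C:2](=[O:6])[CH2:7]O1`

Student: If I swap the hydroxy group on C4 for a methyl group, what happens to the barrier of this ring contraction?

Tutor: Let us read the drawings before anything else. The hydroxy member is `N[C:5]1=[C:4](O)[C:2](=[O:6])[CH2:7]O1`, a ring of five atoms as drawn. C5 bears the amino group and is joined to the ring oxygen. C4 is doubly bonded to C5 and bears the hydroxy group. C2 is the carbonyl carbon with O6, and C7 is the methylene group between C2 and the ring oxygen. The whole change reads `N[C:5]1=[C:4](O)[C:2](=[O:6])[CH2:7]O1>>N[C:5]1([C:4](O)=[C:2]=[O:6])O[CH2:7]1`. The bond C7-C5 forms, and that gives a ring of three atoms with the ring oxygen. The bond C7-C2 breaks. The bond C5-C4 drops to a single bond, and C4-C2 rises to a double bond. In the methyl member, `C[C:4]1=[C:5](N)O[CH2:7][C:2]1=[O:6]>>C[C:4](=[C:2]=[O:6])[C@:5]1(N)O[CH2:7]1`, the same atoms do the same things. The varied group sits on C4, an atom that neither takes up nor gives up a bond partner, and C4 stands directly between C5 and C2.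

What would one expect from the structures alone? The forecaster reasoned that the hydroxy group takes part in the conjugated system of the starting ring and should make that starting ring especially stable. It reasoned that this conjugation would be taken apart along the path, so the stabilisation would be gone at the transition state. The forecaster thought that an oxygen lone pair on C4 would push unwelcome electron density onto the developing ketene end, while a methyl group would do no such harm. The methyl member was therefore expected to have the lower barrier, with a moderate gap expected.

For all the energies that come now, the level is ωB97M-V/def2-TZVP//B3LYP-D3(BJ)/def2-SVP in the gas phase and the energies are given in electronic energy, unless something else is named; a barrier is counted from the minimum at the reactant end of the path. On the order of the two members, the blind forecast that the methyl member would have the lower barrier holds: the barrier in electronic energy above the minimum at the reactant end of the path at ωB97M-V/def2-TZVP//B3LYP-D3(BJ)/def2-SVP in the gas phase for the methyl member, 77.3 kcal/mol, is lower than that for the hydroxy member, 79.1 kcal/mol. Put as a difference, the barrier in electronic energy above the minimum at the reactant end of the path at ωB97M-V/def2-TZVP//B3LYP-D3(BJ)/def2-SVP in the gas phase of the hydroxy member lies 1.8 kcal/mol above that of the methyl member. The blind forecast of 3.0 kcal/mol for the gap by which the methyl member would lie below the other, both barriers taken in electronic energy above the minimum at the reactant end of the path at ωB97M-V/def2-TZVP//B3LYP-D3(BJ)/def2-SVP in the gas phase, came out 1.2 kcal/mol too large, which counts as a hit.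

Now look at each transition state, where the reacting atoms form a ring of four atoms. C4 is bonded to C2, and the bond to ask about next is C7-C2. Between the members, C7-C2 at the transition state of the hydroxy member, 2.27 Å, is longer than that bond at the transition state of the methyl member, 2.22 Å. Then turn to the new bond at C5. The optimised saddle point has a C7-C5 distance of 1.78 Å at the transition state of the hydroxy member, and the other one has a C7-C5 distance of 1.81 Å at the transition state of the methyl member. How far have the bonds changed? Here by bond order is meant the Wiberg bond order in the IAO basis, at B3LYP-D3(BJ)/def2-SVP, and the two members are about the same in the mean share of their change in bond order that the two forming and breaking bonds have made and the synchronicity, all at the transition state.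

What remains is where each step ends: the reaction energy in electronic energy between the minima at the two ends of the path at ωB97M-V/def2-TZVP//B3LYP-D3(BJ)/def2-SVP in the gas phase for the methyl member, 45.7 kcal/mol, is lower than that for the hydroxy member, 51.4 kcal/mol.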